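Note to self, start from the drawing: `C[C:5](C)=[C:7](O)/[N:2]=[CH:1]\N>>C[C:5]1(C)[C:7](O)=[N:2][CH:1]1N`. C5 carries two methyl groups, C7 a hydroxyl group, C1 an amino group and one hydrogen, and N2 links C7 to C1. In this step a carbon-carbon bond forms, a carbon-nitrogen single bond becomes a double bond, a carbon-carbon double bond becomes a single bond and a carbon-nitrogen double bond becomes a single bond; the steps of its class, steps that start from one molecule, taken from a public data set and computed anew, all share this pattern of bonds between the same elements. The sorting looks at the changing bonds and at which of them share an atom, at nothing beyond in the molecule; the members hold up to 10 non-hydrogen atoms. The four reacting atoms run as one open chain, C5, C7, N2, C1, with a double bond at each end of it and a single bond in the middle. C7 and C1 are each bound to two heteroatoms: the hydroxyl oxygen and N2 on C7, the amino nitrogen and N2 on C1. C5 has carbon neighbours alone. The drawing has no formal charge anywhere. The chain ends, C5 and C1, are the atoms that join, and C5-C1 is the new bond. C7-C5 drops to a single bond, C7-N2 rises to a double bond, and C1-N2 drops to a single bond. At the saddle point the reacting atoms form a ring of four atoms. The product is a four-membered ring. In it C5 and C1 are both saturated carbons, and C7 bears its hydroxyl group on a carbon double-bonded to N2. Both barriers are electronic energies in the gas phase, counted from the minimum at the reactant end of the path, on geometries from B3LYP-D3(BJ)/def2-SVP. +0.2 kcal/mol: by so much this step's barrier moves from B3LYP/def2-SVP, 46.0 kcal/mol, to B3LYP-D3(BJ)/def2-SVP, 46.2 kcal/mol. Its class, 289 steps computed alike, has a median of -0.3 kcal/mol for that change, with eight of ten from -0.8 kcal/mol to +0.1 kcal/mol: this step lies over the upper end of that span. -0.3 kcal/mol: so small is the class's median move between B3LYP/def2-SVP and B3LYP-D3(BJ)/def2-SVP; for a next step of this class computed alike the allowance is what matters, 0.5 kcal/mol around the barrier at B3LYP/def2-SVP with the median added; eight of ten or more of the counted steps lay inside. This step's own barriers, 46.0 kcal/mol at B3LYP/def2-SVP and 46.2 kcal/mol at B3LYP-D3(BJ)/def2-SVP, differ by 0.2 kcal/mol; adding the median gives 45.7 kcal/mol and leaves 0.5 kcal/mol: within the allowance; for this one step adding the median widens the miss; the allowance is the longer of the span's two sides from the median, so a step beyond the end nearer the median can still lie within the allowance. This step is itself among the 289 steps counted.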